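`C/[N:3]=[C:4](\C1CC1)[N-:2][N+:7]#[C:9]c1cccc(Cl)c1`

C9 carries a chlorophenyl group and is triply bonded to N7, which bears a formal positive charge. N7 is joined to N2, which bears a formal negative charge. N2 is joined to C4, and C4 carries a cyclopropyl group and is doubly bonded to N3. N3 carries a methyl group. The atoms thus make an open chain running C9, N7, N2, C4, N3. The step as drawn is `C/[N:3]=[C:4](\C1CC1)[N-:2][N+:7]#[C:9]c1cccc(Cl)c1>>C[n:3]1[c:4](C2CC2)[n:2][n:7][c:9]1-c1cccc(Cl)c1`. As drawn, from left to right, this step is a ring closure of an N-imidoyl nitrile imine to a 4H-1,2,4-triazole. The bond drawn as new is C9-N3, which joins the two ends of the chain. The product holds a ring of five atoms, with the methyl group on one ring nitrogen and the two carbon substituents on the ring carbons flanking that nitrogen.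

How high is the barrier to this closure? From which point on the path is that height counted? How far does the number move when the structures stay fixed and the level of theory changes, and how far when a continuum medium is added?

The barrier first needs a convention. Unless something else is named, an energy here is an electronic energy at ωB97M-V/def2-TZVP on geometries from B3LYP-D3(BJ)/def2-SVP in the gas phase and a barrier is counted from the reactant at its lowest located minimum. On that convention, the calculation finds a barrier of 3.5 kcal/mol above the reactant at its lowest located minimum, in electronic energy at ωB97M-V/def2-TZVP//B3LYP-D3(BJ)/def2-SVP in the gas phase.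

The starting point comes next. One molecule reacts here, so there is no complex of two partners to set against separated molecules. The minimum at the reactant end of the path is a starting point of its own. Counted from it, the closure has a barrier of 3.4 kcal/mol above the minimum at the reactant end of the path, in electronic energy at ωB97M-V/def2-TZVP//B3LYP-D3(BJ)/def2-SVP in the gas phase.

Now the level of theory. Keeping the structures of the saddle point and of the minima on both sides as B3LYP-D3(BJ)/def2-SVP gave them, the barrier in electronic energy above the reactant at its lowest located minimum in the gas phase is 4.1 kcal/mol at B3LYP-D3(BJ)/def2-SVP, 3.2 kcal/mol at B3LYP-D3(BJ)/6-31G(d), 4.2 kcal/mol at B3LYP-D3(BJ)/def2-TZVP, 4.0 kcal/mol at ωB97X-D/6-311+G(d,p) and 3.5 kcal/mol at ωB97M-V/def2-TZVP. One comparison stays with the same functional: going from B3LYP-D3(BJ)/def2-SVP to B3LYP-D3(BJ)/6-31G(d)//B3LYP-D3(BJ)/def2-SVP, in electronic energy in the gas phase, moves the barrier, counted from the reactant at its lowest located minimum, by 0.9 kcal/mol: the two values count as about the same. A second one does so too: going from B3LYP-D3(BJ)/def2-SVP to B3LYP-D3(BJ)/def2-TZVP//B3LYP-D3(BJ)/def2-SVP, in electronic energy in the gas phase, moves the barrier, counted from the reactant at its lowest located minimum, by 0.1 kcal/mol: the two values count as about the same. A third comparison changes functional and basis set: going from B3LYP-D3(BJ)/def2-SVP to ωB97X-D/6-311+G(d,p)//B3LYP-D3(BJ)/def2-SVP, in electronic energy in the gas phase, moves the barrier, counted from the reactant at its lowest located minimum, by 0.1 kcal/mol: the two values count as about the same.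

What does a continuum medium do to the barrier? Two solvents appear in the calculation, each with two models. For the first solvent, going from the gas phase to a conductor-like polarizable continuum model of acetonitrile at B3LYP-D3(BJ)/def2-SVP, in electronic energy, moves the barrier, counted from the reactant at its lowest located minimum, by 0.6 kcal/mol: the two values count as about the same. With its second model, going from the gas phase to the SMD (solvation model based on density) continuum model of acetonitrile at B3LYP-D3(BJ)/def2-SVP, in electronic energy, moves the barrier, counted from the reactant at its lowest located minimum, by 0.9 kcal/mol: the two values count as about the same. For the other solvent, going from the gas phase to a conductor-like polarizable continuum model of toluene at B3LYP-D3(BJ)/def2-SVP, in electronic energy, moves the barrier, counted from the reactant at its lowest located minimum, by 0.4 kcal/mol: the two values count as about the same. With its second model, going from the gas phase to the SMD (solvation model based on density) continuum model of toluene at B3LYP-D3(BJ)/def2-SVP, in electronic energy, moves the barrier, counted from the reactant at its lowest located minimum, by 0.7 kcal/mol: the two values count as about the same.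

Where does the step lead? It ends in the ring `Cn1c(-c2cccc(Cl)c2)nnc1C1CC1`. The ring closure shows a -55.4 kcal/mol reaction energy between the minima at the two ends of the path, in electronic energy at B3LYP-D3(BJ)/def2-SVP in the gas phase. The ring closure shows a -63.9 kcal/mol reaction energy between the minima at the two ends of the path, in electronic energy at ωB97M-V/def2-TZVP//B3LYP-D3(BJ)/def2-SVP in the gas phase.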